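Look first at what the forecaster had in front of it: the structures, the bonds that change, the level and the medium. What it could not see was any result of the calculation. Put yourself in that seat and read the same drawing: `COc1ccc(S(=O)(=O)N2CCC(O[c:5]3ccc[c:6](OC)[cH:7]3)CC2)c(C(=O)NO)c1OC.[CH3:1]>>COc1ccc(S(=O)(=O)N2CCC(O[C:5]3C=CC=[C:6](OC)[C@H:7]3[CH3:1])CC2)c(C(=O)NO)c1OC`.

In kind, the step is an attack of a small carbon radical at a carbon of a six-membered aromatic ring.

What can you read off the structures? C7 is the ring carbon between C5 and C6. C5 bears an ether oxygen and C6 bears a methoxy group. C1 is the carbon of the methyl radical, and C7-C1 is the new bond. In the product as drawn, C5-C7 and C6-C7 are single bonds, and the drawing shows no bond breaking.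

So what would somebody with only this drawing say? The forecaster reasoned that disrupting the ring's pi system would be the main cost. It expected the methyl radical to have little polar demand. It thought the lone pairs of the two oxygens should give slight help. It assumed the approach past those oxygens should carry a small penalty. It judged that these effects should roughly cancel, and it expected behaviour close to addition to plain benzene. And the free energy? The forecaster reasoned that joining two separate species should add a large charge for lost translation and rotation. What about the transition state? The forecaster expected it to be early, and it concluded that the forming bond should remain long, well beyond a normal single bond.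

Now turn to the calculation. Gas-phase free energy (Grimme's treatment of low modes, 1 atm and 298 K) is meant, measured from the separate molecules. The neural network potential OrbMol v2 yielded the energies and coordinates.

How high is the barrier? The step costs a 19.1 kcal/mol barrier. The blind forecast of 17.0 kcal/mol for the barrier proved 2.1 kcal/mol too low. For the balance of the step, you have a reaction energy of -2.2 kcal/mol, between the isolated, relaxed molecules of the two sides. The barrier comes from one starting conformer.

Next, look at the ring, at the two bonds beside the attacked carbon. The calculation yields C5-C7 measuring 1.39 Å at the reactant end and C6-C7 at 1.39 Å at the reactant end. Then come C5-C7 at 1.42 Å in the transition state and C6-C7 at 1.42 Å in the transition state. The set closes with C5-C7 of length 1.50 Å at the end of the path and C6-C7 at 1.50 Å at the product end.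

And the new bond? The optimised product has C7-C1 at 1.55 Å at the path's end. Now for the distance you were asked to picture, C7-C1 at 2.16 Å in the transition structure. The forecast of 2.29 Å for C7-C1 was 0.13 Å too long. The potential imitates ωB97M-V in def2-TZVPD. A correction fitted to DFT on related steps raised the energy of the separated reactants by four tenths of a kcal/mol.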